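`F[C:1]1=[CH:5]CCC1.CC(C)[C:10](=[O:8])[O:3][OH:6]>>F[C@@:1]12CCC[C@@H:5]1[O:6]2.CC(C)[C:10]([OH:8])=[O:3]`

`Br[C:1]1=[CH:5]CCC1.CC(C)[C:10](=[O:8])[O:3][OH:6]>>Br[C@:1]12CCC[C@H:5]1[O:6]2.CC(C)[C:10]([OH:8])=[O:3]`

The pair shown is made of two reactions of a single class: each time, from left to right as drawn, an epoxidation of an alkene by a peracid (the Prilezhaev reaction).

The fluoro member and the bromo member differ in one group, the halogen on C1: fluorine in the fluoro member, bromine in the bromo member. The left-hand side of each reaction holds two molecules: a cyclopentene bearing that halogen on C1 of its double bond C1-C5, and a peracid with an isopropyl group on the carbonyl carbon C10, whose carbonyl oxygen is O8 and whose peroxy group carries O3 on C10 and H6 on O6. The right-hand side holds the epoxide of that cyclopentene and isobutyric acid. Three bonds stand on the right-hand side that the left-hand side lacks: C1-O6 and C5-O6, which close the epoxide, and H6-O8. Two are gone: O6-H6 and O6-O3. Further, C1-C5 drops to a single bond, C10-O8 drops to a single bond, and O3-C10 rises to a double bond. On both sides the halogen stands directly on C1, one of the atoms whose bonds change: on the left on a carbon of the double bond, on the right on a carbon of the epoxide.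

Only the level changes; the reaction energies stay electronic and in the gas phase; right-hand side less left-hand side, taken between the separate, relaxed molecules of the two sides: that is either member's reaction energy; the four numbers rest on the structures optimised at B3LYP-D3(BJ)/def2-SVP; which member has the lower, that is the more negative, reaction energy is said only for differences above 1.0 kcal/mol. At M06-2X/def2-TZVP the reaction energy of the fluoro member is -59.2 kcal/mol and that of the bromo member -55.3 kcal/mol: a difference of 3.9 kcal/mol, and the fluoro member lies lower. At ωB97M-V/def2-TZVP, -56.5 kcal/mol is computed as the reaction energy of the fluoro member, -52.7 kcal/mol as that of the bromo member; the difference comes to 3.8 kcal/mol, and the lower value belongs to the fluoro member. The difference, the bromo member's reaction energy less the fluoro member's, is what a formal exchange would cost or give: the bromo member's reaction forwards together with the fluoro member's backwards. The step from M06-2X/def2-TZVP to ωB97M-V/def2-TZVP changes the reaction energy of the fluoro member by +2.7 kcal/mol and that of the bromo member by +2.6 kcal/mol; the difference between the two changes by 0.1 kcal/mol, from +3.9 kcal/mol to +3.8 kcal/mol. From 492 reactions of this class 756 pairs were formed and counted: a reaction energy shifts by 3.1 kcal/mol in the median, a difference by 0.2 kcal/mol (sizes only); eight in ten differences change by 0.4 kcal/mol at most; for the 420 pairs that can be ranked at M06-2X/def2-TZVP, the ranking at ωB97M-V/def2-TZVP is the same in 391, reversed in none and too close to call in 29; this pair is one of the pairs counted for the class. If a pair is a new one of this class, take the difference at ωB97M-V/def2-TZVP to be its value at M06-2X/def2-TZVP: within 0.4 kcal/mol of that value eight times out of ten; of the 420 ranked pairs the ranking survives in 391; a difference changes by 0.2 kcal/mol in the median, a reaction energy on its own shifts by 3.1 kcal/mol: at least twice as much; agreement between the two settings is counted; the accuracy of either level is a separate matter. This pair's own difference changes by 0.1 kcal/mol between the two settings, within the rule's 0.4 kcal/mol; and the fluoro member keeps the lower reaction energy from M06-2X/def2-TZVP to ωB97M-V/def2-TZVP.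

How often such an estimate holds was counted on some computed cases of the class; for further cases it may hold less often.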